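`[N-:2]=[N+:3]=[O:6].COC(OC)[CH:8]=[CH2:7]>>COC(OC)[C@@H:8]1[N:2]=[N:3][O:6][CH2:7]1`

`[N-:2]=[N+:3]=[O:6].CC(C)(C)[CH:8]=[CH2:7]>>CC(C)(C)[C@H:8]1[N:2]=[N:3][O:6][CH2:7]1`

The two reactions drawn here belong to one class: read from left to right, each is a 1,3-dipolar cycloaddition of nitrous oxide to an alkene.

In the dimethoxymethyl member and the tert-butyl member alike, nitrous oxide is an open chain of three atoms: N2 at one end with a formal negative charge, N3 in the middle with a formal positive charge, and O6 at the other end. Its partner in each member is a terminal alkene, in which C7 is the methylene end and C8 is the inner alkene carbon, carrying one hydrogen and the substituent. Two bonds form in both reactions, O6-C7 and N2-C8, so the ends of the chain close onto the two alkene carbons. No bond is drawn as breaking: C7-C8 drops to a single bond, O6-N3 drops to a single bond, and N2-N3 is drawn double on both sides. The one group that is changed sits directly on C8, an atom that gains a bond. In the dimethoxymethyl member it is a carbon bearing one hydrogen and two methoxy groups; in the tert-butyl member it is a carbon bearing three methyl groups. Each product is a neutral ring of five atoms, running C8, N2, N3, O6, C7, with the changed group on C8.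

Either member's barrier starts from the separated molecules; all barriers here are electronic energies in the gas phase; a gap is called only where it is larger than 1.0 kcal/mol; each structure is the one optimised at B3LYP-D3(BJ)/def2-SVP, whatever the level of its energy. For the dimethoxymethyl member the barrier at B3LYP/def2-SVP is 27.4 kcal/mol, for the tert-butyl member it is 29.2 kcal/mol: the two lie 1.8 kcal/mol apart, and the dimethoxymethyl member has the lower barrier. At B3LYP-D3(BJ)/def2-SVP, the dimethoxymethyl member has a barrier of 22.4 kcal/mol and the tert-butyl member one of 23.6 kcal/mol; the dimethoxymethyl member's is the lower by 1.2 kcal/mol. Going from B3LYP/def2-SVP to B3LYP-D3(BJ)/def2-SVP, the barrier of the dimethoxymethyl member moves by -5.0 kcal/mol, that of the tert-butyl member by -5.6 kcal/mol; the gap between the two, counted as the tert-butyl member's barrier less the dimethoxymethyl member's, changes from +1.8 kcal/mol to +1.2 kcal/mol, by 0.6 kcal/mol. Over 214 counted pairs, made of 201 reactions of this class, a gap moves by 0.4 kcal/mol in the median where a barrier moves by 5.6 kcal/mol (sizes alone), and by 0.8 kcal/mol or less in eight pairs of ten; where the gap is called at B3LYP/def2-SVP, in 111 pairs, the order holds at B3LYP-D3(BJ)/def2-SVP in 100, turns in none and is too close to call in 11; the count takes in this pair too. When a further pair of the class is taken up, the gap at B3LYP/def2-SVP carries over to B3LYP-D3(BJ)/def2-SVP as it is, within 0.8 kcal/mol in eight cases of ten; against a gap's 0.4 kcal/mol, a barrier's own median move is 5.6 kcal/mol: twice as much or more; the 0.8 kcal/mol comes from the spread of the gaps' moves and says nothing of the error of either level. Here the gap moves by 0.6 kcal/mol, which is within the allowance of 0.8 kcal/mol; and the order stands: the lower barrier is the dimethoxymethyl member's at B3LYP/def2-SVP and at B3LYP-D3(BJ)/def2-SVP.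

How often such an estimate holds was counted on some computed cases of the class; for further cases it may hold less often.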